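Read off what sits on the two carbons in `C[N:9](C)[C:3]1(C)[O:4][CH:8]1O>>C[N:9](C)[CH:8](O)[C:3](C)=[O:4]`: C3 carries a methyl group and the dimethylamino group through N9, C8 carries a hydroxyl group and one hydrogen, and O4 bridges C3 and C8 to close a three-membered ring. The class of this step gathers steps that start from one molecule, drawn from two public data sets and recomputed alike, in each of which, as here, a carbon-nitrogen bond forms, a carbon-nitrogen bond breaks, a carbon-oxygen bond breaks and a carbon-oxygen single bond becomes a double bond. The class takes in which changing bonds share an atom and leaves out all else in a structure; in size the members go up to 10 non-hydrogen atoms.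

What are you looking at, then? The reactant is an epoxide, and you can count two heteroatoms on each ring carbon, with O4 shared between them. Which atoms take part in the change? Four of them: C3, O4, C8 and N9. Now take the nitrogen. N9-C3 breaks, and on the neighbouring carbon the new bond C8-N9 forms. And what happens at the ring oxygen? In the same step C8-O4 breaks, which opens the ring, and C3-O4 rises to a double bond. What is new in the open-chain product `C[C:3](=[O:4])[CH:8](O)[N:9](C)C`? You now have a ketone at C3, and C8 bears the dimethylamino group beside its hydroxyl group and hydrogen.

Electronic energies in the gas phase, barriers from the minimum at the reactant end of the path; both levels on geometries from B3LYP-D3(BJ)/def2-SVP. This step's barrier is 46.3 kcal/mol at M06-2X/def2-TZVP and 43.0 kcal/mol at ωB97M-V/def2-TZVP: it moves by -3.3 kcal/mol. That move has a median of -2.5 kcal/mol in its class (128 steps computed alike) and runs from -3.8 kcal/mol to -1.5 kcal/mol in eight of ten: this step lies inside that span. Add the class's median to a barrier at M06-2X/def2-TZVP: in eight of ten or more of these steps the sum lay within 1.3 kcal/mol of the barrier at ωB97M-V/def2-TZVP; on a next step of the class allow for as much. This step itself: 46.3 kcal/mol at M06-2X/def2-TZVP against 43.0 kcal/mol at ωB97M-V/def2-TZVP, 3.3 kcal/mol apart; with the median added 43.8 kcal/mol, 0.8 kcal/mol apart: within the allowance. This step is one of the 128 steps counted.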